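Look at the reaction as drawn: `[O-:2][c:1]1c(c2c(cccc2)c(n1Cc1ccc(cc1)F)=O)S(=O)(C(C)C)=O.C[CH2:4][Br:6]>>C(n1c(=O)c2ccccc2c([c:1]1[O:2][CH2:4]C)S(C(C)C)(=O)=O)c1ccc(cc1)F.[Br-:6]`. On the left, O2 carries the negative charge and is bonded to C1, a ring carbon. C1 has two ring neighbours: the nitrogen bearing the fluorobenzyl group and the carbon bearing the isopropylsulfonyl group. C4 is the methylene carbon of the bromoethane, bonded to a methyl group and to Br6. On the right, O2-C4 is a new bond, C4-Br6 is lost, and Br6 carries the negative charge. The drawing shows a halide displacement at carbon by an aryloxide.

What is open here? How high is the barrier of this step? What happens to that height when you change the kind of energy? And from which zero do you count it?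

For what comes next, the scale is gas-phase electronic energy, from the separate molecules, unless noted. Behind both energies and geometries stands a neural network potential, OrbMol v2. So how high is the step? The calculation returns a barrier of 16.0 kcal/mol above the isolated molecules, in electronic energy. The barrier comes from one initial conformer.

Now turn to free energy, and the barrier measured from the separated molecules goes up by 13.1 kcal/mol once free energy (298 K and 1 atm, Grimme's treatment of low modes) is used instead of electronic energy. What does the treatment of low modes after Grimme do? Each vibration's entropy lies between that of a harmonic oscillator and that of a free rotor, the softer vibrations standing closer to the rotor, while zero-point energy and enthalpy stay harmonic. The step now carries a barrier of 29.1 kcal/mol above the separated molecules, in free energy.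

From where is the barrier counted? You have two partners here, so you can take them apart or take the pair they form. Move the zero, and the saddle point has a barrier of 27.5 kcal/mol above the partners' complex, in electronic energy. From the complex of the two partners the electronic barrier is 11.5 kcal/mol higher than from the separate molecules. The same saddle point carries a barrier of 27.7 kcal/mol above the two partners' complex, in free energy. The potential imitates ωB97M-V in def2-TZVPD.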